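What does the step `COC(OC)[C:3]1=[CH:5][CH:9]=[CH:2][CH2:6][S:1](=O)(=O)[CH2:4]1>>COC(OC)[C:3](/[CH:5]=[CH:9]\[CH:2]=[CH2:6])=[CH2:4].O=[S:1]=O` do to its bonds, and how far apart do its barriers lie in two kinds of calculation? In `COC(OC)[C:3]1=[CH:5][CH:9]=[CH:2][CH2:6][S:1](=O)(=O)[CH2:4]1` the sulfur S1 carries two oxygens and stands between two methylene carbons, C4 and C6. The step drawn here, read from left to right, is a cheletropic loss of sulfur dioxide from a 2,7-dihydrothiepine 1,1-dioxide to a hexa-1,3,5-triene whose middle double bond is cis along the chain. The seven-membered ring of the reactant runs from S1 through C4, C3, C5, C9, C2 and C6 back to S1. C3 bears the dimethoxymethyl group, a carbon with two methoxy groups and one hydrogen, and a double bond joins it to C5. A further double bond joins C9 to C2, and C5, C9 and C2 each bear one hydrogen. The bonds C6-S1 and C4-S1 break, and S1 leaves with both its oxygens as sulfur dioxide, `O=S=O`. C6-C2, C9-C5 and C3-C4 each rise to a double bond, while C2-C9 and C5-C3 each drop to a single bond. C6 and C4 are now the methylene ends of the six-carbon chain of the triene `C=C/C=C\C(=C)C(OC)OC`. The geometries come from B3LYP-D3(BJ)/def2-SVP; the barriers, electronic energies in the gas phase, count from the reactant at its lowest located minimum. This step's barrier is 18.4 kcal/mol at B3LYP/def2-SVP and 19.8 kcal/mol at B3LYP-D3(BJ)/def2-SVP: it moves by +1.4 kcal/mol. That move has a median of +1.6 kcal/mol in its class (109 steps computed alike) and runs from +0.8 kcal/mol to +1.8 kcal/mol in eight of ten: this step lies inside that span. For a next step of this class computed alike, add the class's median to its barrier at B3LYP/def2-SVP and allow 0.8 kcal/mol either way for the barrier at B3LYP-D3(BJ)/def2-SVP: in the class itself that held for eight of ten or more of the steps. With nothing added this step's barriers at B3LYP/def2-SVP and at B3LYP-D3(BJ)/def2-SVP lie 1.4 kcal/mol apart; with the median added the sum reads 20.0 kcal/mol and misses by 0.2 kcal/mol: within the allowance. The 109 steps counted include this step. This step's barrier is better taken from ωB97M-V/def2-TZVP, which on the same geometries gives 36.2 kcal/mol.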